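`C[Si:3](C)(C)[N:4]1CC[C@H](C=O)[C:1]1=[O:6]`

The reactant is built on a five-membered ring. N4 and C1 are neighbours in that ring. N4 carries a silicon atom, Si3, which bears three methyl groups. C1 carries O6 as a carbonyl oxygen. The ring carbon next to C1 carries a formyl group, and the two remaining ring atoms are methylene carbons. The formyl oxygen has no part in the bonds that change as drawn. The reaction as drawn is `C[Si:3](C)(C)[N:4]1CC[C@H](C=O)[C:1]1=[O:6]>>C[Si:3](C)(C)[O:6][C:1]1=[N:4]CC[C@@H]1C=O`.

As drawn, from left to right, this step is a 1,3-shift of a silyl group from nitrogen to oxygen.

Reading across the arrow, Si3 leaves N4 and ends on O6: Si3-O6 forms and Si3-N4 breaks. In the same step N4-C1 rises to a double bond and C1-O6 drops to a single bond. The drawing thus moves the silyl group across a chain of three atoms, N4, C1 and O6. The three methyl groups stay on silicon, the formyl group stays on its ring carbon, and the ring of the drawn product is again five-membered. What the drawing leaves open is the energy of this shift and the place of its transition state along the path.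

For what comes next, by bond order is meant the Wiberg bond order in the IAO basis, by charge the IAO charge. Unless something else is named, an energy here is an electronic energy at B3LYP-D3(BJ)/def2-SVP in the gas phase, and a barrier is counted from the minimum at the reactant end of the path. The path runs in one stage.

The atoms to look at are Si3 and its two partners, O6 and N4. In the calculation, at 2% of the stretch of the path in which the bonds change the electronic energy at B3LYP-D3(BJ)/def2-SVP in the gas phase is 11.6 kcal/mol above the minimum at the reactant end of the path, with Si3-O6 at 2.65 Å (bond order 0.05), Si3-N4 at 1.85 Å (0.71).

Where does the transition state lie? 46% of the stretch of the path in which the bonds change lies before the transition state.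

How far have the two bonds at Si3 come at that transition state? The two forming and breaking bonds have made 50% of their change in bond order at the transition state, on average: by that measure (under 40% early, over 60% late) it is central; where it lies on the way, in per cent of the stretch, is another measure.

How high does that transition state stand? The calculation gives a 29.1 kcal/mol barrier above the minimum at the reactant end of the path, in electronic energy at B3LYP-D3(BJ)/def2-SVP in the gas phase. Beside it stands a 25.8 kcal/mol barrier above the minimum at the reactant end of the path, in electronic energy at ωB97M-V/def2-TZVP//B3LYP-D3(BJ)/def2-SVP in the gas phase.

Beyond the transition state, the atom to look at is again Si3, with O6 and N4 as its partners. Then, on the computed path, at 76% of the stretch of the path in which the bonds change the electronic energy at B3LYP-D3(BJ)/def2-SVP in the gas phase is 22.0 kcal/mol above the minimum at the reactant end of the path, with Si3-O6 at 1.83 Å (bond order 0.59), Si3-N4 at 2.43 Å (0.16). At 76% of that stretch the path is not yet at its end: the energy there lies 14.3 kcal/mol above the minimum at the product end of the path. The step has a reaction energy of 7.7 kcal/mol between the minima at the two ends of the path, in electronic energy at B3LYP-D3(BJ)/def2-SVP in the gas phase.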